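`c1ccc([N-:6][N+:1]#[CH:2])cc1.Fc1ccc([C:4]#[CH:8])cc1>>Fc1ccc(-[c:4]2[n:6](-c3ccccc3)[n:1][cH:2][cH:8]2)cc1`

`c1ccc([N-:6][N+:1]#[CH:2])cc1.COB(OC)[C:4]#[CH:8]>>COB(OC)[c:4]1[n:6](-c2ccccc2)[n:1][cH:2][cH:8]1`

The two reactions shown share their class: either one, taken from left to right as drawn, is a 1,3-dipolar cycloaddition of a nitrile imine to an alkyne.

Same in both reactions: one partner on the left-hand side is the nitrile imine `c1ccc([N-:6][N+:1]#[CH:2])cc1`, a chain N6, N1, C2 with a phenyl ring and a formal negative charge on N6, a formal positive charge on N1, a triple bond from N1 to C2, and a hydrogen on C2. The other partner is a terminal alkyne with C4 triply bonded to C8 and a hydrogen on C8: `Fc1ccc([C:4]#[CH:8])cc1` in the 4-fluorophenyl member, `COB(OC)[C:4]#[CH:8]` in the dimethoxyboryl member.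

The right-hand side of each is a single molecule, a pyrazole: `Fc1ccc(-[c:4]2[n:6](-c3ccccc3)[n:1][cH:2][cH:8]2)cc1` for the 4-fluorophenyl member, `COB(OC)[c:4]1[n:6](-c2ccccc2)[n:1][cH:2][cH:8]1` for the dimethoxyboryl member. Its ring has five atoms, C4, N6, N1, C2 and C8, and it carries no formal charges. Two bonds are new on the right-hand side of both members: C2-C8 and N6-C4. The triple bonds C2-N1 and C8-C4 are gone; in a Kekulé drawing of the ring each of these atom pairs has a double bond.

The one changed group sits on C4, an atom whose bonds change, on both sides. On the right-hand side C4 is the ring carbon next to N6. In the 4-fluorophenyl member a carbon of the benzene ring is bonded to C4, and the fluorine stands further off, at the para position of that ring. In the dimethoxyboryl member the boron is bonded to C4 and carries the two methoxy groups.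

Neither the kind of energy nor the medium changes: each number is an electronic reaction energy in the gas phase; both reaction energies are defined alike: the difference between the separate, relaxed molecules of the two sides, with the left-hand side subtracted; the four numbers rest on the structures optimised at B3LYP-D3(BJ)/def2-SVP; two reaction energies within 1.0 kcal/mol of each other are too close to call; otherwise the more negative one is named as the lower.

For the reaction energy at B3LYP/def2-SVP the calculation returns -97.3 kcal/mol for the 4-fluorophenyl member and -95.3 kcal/mol for the dimethoxyboryl member, so that the 4-fluorophenyl member lies 2.0 kcal/mol lower.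

The reaction energies at B3LYP-D3(BJ)/def2-SVP are -106.6 kcal/mol (the 4-fluorophenyl member) and -105.0 kcal/mol (the dimethoxyboryl member), so that the 4-fluorophenyl member lies 1.6 kcal/mol lower.

On paper, the dimethoxyboryl member's reaction forwards and the 4-fluorophenyl member's backwards add up to an exchange, whose energy is the dimethoxyboryl member's reaction energy less the 4-fluorophenyl member's.

The 4-fluorophenyl member's reaction energy shifts by -9.3 kcal/mol between B3LYP/def2-SVP and B3LYP-D3(BJ)/def2-SVP; the dimethoxyboryl member's shifts by -9.7 kcal/mol; that takes the difference from +2.0 kcal/mol to +1.6 kcal/mol: a change of 0.4 kcal/mol.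

For this class the count runs over 114 pairs, which draw on 136 reactions: a reaction energy shifts by 7.9 kcal/mol in the median, a difference by 0.5 kcal/mol (sizes only); eight in ten differences change by 1.4 kcal/mol at most; ranking is possible at B3LYP/def2-SVP for 94 pairs: at B3LYP-D3(BJ)/def2-SVP the ranking comes out the same in 85, opposite in none, too close to call in 9; this pair was itself counted.

In the case of one more pair from this class, carry the difference at B3LYP/def2-SVP over unchanged; eight times out of ten the difference at B3LYP-D3(BJ)/def2-SVP lies within 1.4 kcal/mol of that; the lower member stays the lower in 85 of 94 pairs that can be ranked; for a single reaction energy the median shift is 7.9 kcal/mol, two times the difference's 0.5 kcal/mol or more; the accuracy of either level is not what these counts test.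

This pair's own difference changes by 0.4 kcal/mol between the two settings, within the rule's 1.4 kcal/mol; and the 4-fluorophenyl member keeps the lower reaction energy from B3LYP/def2-SVP to B3LYP-D3(BJ)/def2-SVP.

How often such an estimate holds was counted on some computed cases of the class; for further cases it may hold less often.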